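`C[CH:7](C)[C@H:3]1O[C@H:1]1[CH3:4]`

An isopropyl group sits on C3 and a methyl group on C1; these two carbons are the ring carbons of a three-membered oxirane, each bonded to the ring oxygen and each carrying one hydrogen of its own, in the reaction as drawn: `C[CH:7](C)[C@H:3]1O[C@H:1]1[CH3:4]>>C[C:7](C)=[CH:3]O[CH:1]=[CH2:4].[H][H]`. Its class: steps of two public data sets, computed anew, in which bonds between the same elements form, break and change their order in the same pattern. The reactant, `C[CH:7](C)[C@H:3]1O[C@H:1]1[CH3:4]`, has six carbons and one oxygen, and no functional group beyond the oxirane. C3 and C1 are its two stereocentres as drawn. C7 is the branching carbon of the isopropyl group, bonded directly to C3, and it carries two methyl groups and the hydrogen H7. C4 is the methyl carbon on C1, and H4 is one of its three hydrogens. The hydrogens H7 and H4 stand on the two carbons attached to the ring, one on either side of it. No atom bears a formal charge on either side of the reaction, and no other reagent takes part: one molecule gives two. Three bonds break in this step and one forms. C3-C1 breaks, which opens the oxirane between its two carbons and leaves the oxygen as the link between them. C7-H7 breaks on one side of the former ring and C4-H4 on the other, and H7-H4 forms, which gives dihydrogen as the second product. In the organic product, `[CH2:4]=[CH:1]O[CH:3]=[C:7](C)C`, C7-C3 rises to a double bond and C1-C4 rises to a double bond: the open-chain ether now bears a terminal methylene at C1 and a dimethyl-substituted carbon at C3, with a hydrogen on each of C3 and C1 and no stereocentre left. At the saddle point the reacting atoms H7, C7, C3, C1, C4 and H4 form a ring of six atoms. On geometries from B3LYP-D3(BJ)/def2-SVP throughout: electronic energies in the gas phase, with barriers from the minimum at the reactant end of the path. The barrier of this step: 76.4 kcal/mol at B3LYP/def2-SVP; 74.0 kcal/mol at B3LYP-D3(BJ)/def2-SVP; the move, -2.4 kcal/mol. Over 35 steps of the class, computed alike, that change has a median of -1.8 kcal/mol; its middle eight tenths run from -2.5 kcal/mol to -1.2 kcal/mol: this step lies inside that span. What to allow for on a next step of this class computed alike: 0.7 kcal/mol around the barrier at B3LYP/def2-SVP with the class's median added, as in eight of ten or more of these steps. For this step the sum is 74.6 kcal/mol and the barrier at B3LYP-D3(BJ)/def2-SVP 74.0 kcal/mol: 0.6 kcal/mol apart, within the allowance; without the median added the miss is 2.4 kcal/mol; this step is one of the 35 steps counted.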